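The forecaster's first thought would be a carbon shift joined to a ring expansion. I start from the same drawing. The reactant is `C[C@H:2]1O[C@@:9]1(C)[N:4]=[C:7]=O`. C2 and C9 sit with an oxygen in a ring of three atoms. C9 also carries a methyl group and N4, and N4 is tied to C7 of the isocyanate group. The product is `C[C@H:2]1O[C:9](C)=[N:4][C:7]1=O`. I read off what has to happen. C9-C2 breaks. C2-C7 forms. The oxygen stays bound to C2 and to C9, so the product ring counts five atoms: the oxygen, C9, N4, C7 and C2.

Now the forecaster's line of thought. The forecaster reasoned that C7 should pull C2 over while C9-C2 gives way. It reasoned that C9 would take on positive character as C2 leaves, and that the ring oxygen and N4 could both steady it. The forecaster argued that cutting a carbon-carbon bond with no outside helper should be costly, and that the oxygen's help at C9 would take something off that cost. From this balance the forecaster guessed its barrier. The forecaster pictured C2 passing through a bridged arrangement, bound in part to both C9 and C7. The forecaster expected C9-C2 to be stretched past its normal length but still holding. It thought that C2-C7 would be somewhat longer than that, since bonding to C7 should begin from a distance. With both bonds roughly midway, the forecaster judged that the transition state would be central.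

I go on to the computed saddle point. I commit to geometry before energy. The reacting atoms C2, C9, N4 and C7 close a ring of four atoms there. I take the new bond as my starting question. The optimised structure has C2-C7 measuring 2.13 Å at the transition state. On this distance, the forecast of 2.15 Å for C2-C7 came out 0.02 Å too long, which counts as a hit. For scale, the finished bond shows C2-C7 measuring 1.54 Å at the product end of the path.

Next the bond that goes. It starts with C9-C2 measuring 1.48 Å at the reactant end of the path. At the top of the path I find C9-C2 measuring 1.87 Å at the transition state. The forecast of 2.05 Å for C9-C2 came out 0.18 Å too long.

Lengths are one thing. I also want the bonding itself. A convention is needed: bond orders are Wiberg bond orders in the IAO basis and charges are IAO charges, at B3LYP-D3(BJ)/def2-SVP. In the calculation, C2-C7 stands at 30% of its change in bond order at the transition state, and C9-C2 stands at 55% of its change in bond order. The two flanking bonds come with a C9-N4 bond order of 1.12 and an N4-C7 bond order of 1.53. I note that on average the two forming and breaking bonds stand at 43% of their change in bond order. As to where the saddle point lies along the way, the blind forecast that the transition state would be central holds: the transition state is central.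

I glance at C9. It carries a charge of 0.31 e on C9 at the reactant end of the path and a charge of 0.45 e on C9 at the transition state.

What remains is the height. I fix the terms: the level is ωB97M-V/def2-TZVP//B3LYP-D3(BJ)/def2-SVP in the gas phase and the energies are given in electronic energy, unless something else is named; a barrier is counted from the minimum at the reactant end of the path. Across the step the computation yields a reaction energy of -24.6 kcal/mol in electronic energy between the minima at the two ends of the path at ωB97M-V/def2-TZVP//B3LYP-D3(BJ)/def2-SVP in the gas phase. The climb itself comes out as a 58.7 kcal/mol barrier in electronic energy above the minimum at the reactant end of the path at ωB97M-V/def2-TZVP//B3LYP-D3(BJ)/def2-SVP in the gas phase. For the height, the blind forecast of 32.0 kcal/mol for the barrier in electronic energy above the minimum at the reactant end of the path at ωB97M-V/def2-TZVP//B3LYP-D3(BJ)/def2-SVP in the gas phase came out 26.7 kcal/mol too low.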